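What does a reader see first in `CN(C)[C:3](=O)[C:7](=[O:8])[OH:9]`? The forecaster thought at once of a hydroxyl group that changes its carbon while carbon monoxide is set loose. The drawn structures say this much: in the reactant O9 is bonded to C7, and C7 is bonded to C3, the carbon that carries the dimethylamino group. In the products, `[O+:8]#[C-:7]` and `CN(C)[C:3](=O)[OH:9]`, O9 is bonded to C3. So C3-O9 forms, C7-C3 breaks and C7-O9 breaks, and the three reacting atoms C3, C7 and O9 make a ring of three atoms at the transition state.

How high should the barrier be? The forecaster reasoned that an extrusion through so tight a triangle would be costly. It thought that donation from the dimethylamino group would make C3 a poorer target for the migrating oxygen. Against that, the forecaster argued that the amide carbonyl could take up density and that a lone pair on O9 could begin to bind C3 early. From related losses of carbon monoxide it expected a barrier inside a high range and chose a value in the lower part of it.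

What about the geometry? The forecaster expected C7-C3 to be strongly stretched at the saddle point, with the departing carbon and its oxygen moving off. It pictured O9 as a bridge between the two carbons, so the C3-O9 distance should lie between its reactant and product values. With one bond much weakened, the oxygen partly handed over and the two sides thought to be close in energy, the forecaster judged that the transition state would be central.

The RGD1 data set reports no path followed from this saddle point at a DFT level; it assigned the saddle point to this reaction with a trained classifier. The saddle point and the energies are the set's: electronic energies at B3LYP-D3/TZVP in the gas phase, each side as the set optimised it, each molecule on its own. Ours, at B3LYP-D3(BJ)/def2-SVP on the set's geometries, are the bond orders (Wiberg, IAO basis) and the IAO charges.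

The first thing to know is where the bridging oxygen stands. The optimised saddle point has a C3-O9 distance of 1.78 Å at the transition state. On this distance, the forecast of 1.85 Å for C3-O9 is 0.07 Å longer than the calculated value and counts as a hit. Next the carbon-carbon bond must be asked about, and the same structure shows a C7-C3 distance of 1.65 Å. The forecast of 2.00 Å for C7-C3 is 0.35 Å longer than the calculated value. The third side of the triangle completes the picture with a C7-O9 distance of 1.90 Å.

Lengths alone do not say how much bonding is there, and the bond orders speak to that question. The analysis assigns a C3-O9 bond order of 0.43, and for the two breaking bonds the bond order of C7-O9 at the transition state, 0.42, is smaller than that of C7-C3, 0.69. The carbon monoxide unit in the making has a C7-O8 bond order of 2.26 at the transition state. How far has each bond come in its change? For the oxygen's two bonds: C7-O9 stands at 62% of its change in bond order, and C3-O9 stands at 41% of its change in bond order. For the carbon-carbon bond, C7-C3 stands at 21% of its change in bond order. Over the whole set, on average the three forming and breaking bonds stand at 41% of their change in bond order. As to the place of the saddle point between the two sides, the blind forecast that the transition state would be central holds: the transition state is central.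

Only now the energies. How do the two sides compare? The calculation finds a 3.7 kcal/mol reaction energy. For the way back there is a reverse barrier above the separate products that comes to 67.2 kcal/mol. In the forward direction the result is a barrier above the reactant that comes to 70.9 kcal/mol. Regarding that height, the blind forecast of 66.0 kcal/mol for the barrier lies 4.9 kcal/mol under the calculated value.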